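In the reaction `CC(C)(c1ccccc1F)[C:8]#[CH:9].Cl[B:1](Cl)[Cl:2]>>CC(C)(c1ccccc1F)/[C:8](=[CH:9]/[Cl:2])[B:1](Cl)Cl`, the bonds C8-B1 and C9-Cl2 have to be made and the bond B1-Cl2 has to be broken. As drawn, from left to right, this step is a haloboration of an alkyne, boron and the halogen adding to one side over four centres. The atom C8 carries the quaternary carbon with its two methyl groups and the fluorophenyl ring, and C9 is the terminal alkyne carbon with its hydrogen. C8-C9 is a triple bond in the alkyne and a double bond in the product. Boron ends on C8 with its two remaining chlorines, and Cl2 ends on C9.

The saddle point and the minima on both sides were optimised at B3LYP-D3(BJ)/def2-SVP, and every other level here is a single point on those geometries. What barrier does each level give for this one saddle point, what reaction energy goes with it, and what is the shift against the level of the geometry? Barriers are counted from the separated molecules; unless something else is named they are given in electronic energy, in the gas phase, at B3LYP-D3(BJ)/def2-SVP. The geometry's own level places the saddle point at a barrier of 13.1 kcal/mol in electronic energy above the separated molecules at B3LYP-D3(BJ)/def2-SVP in the gas phase. Beside it stands a reaction energy of -19.4 kcal/mol in electronic energy between the separate, relaxed molecules of the two sides at B3LYP-D3(BJ)/def2-SVP in the gas phase.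

What comes out when the structures stay and only the energy evaluation changes? The first single point on these structures brings a barrier of 23.9 kcal/mol in electronic energy above the separated molecules at B3LYP/6-31G(d)//B3LYP-D3(BJ)/def2-SVP in the gas phase. As for the shift, in electronic energy in the gas phase, the change from B3LYP-D3(BJ)/def2-SVP to B3LYP/6-31G(d)//B3LYP-D3(BJ)/def2-SVP raises the barrier, counted from the separated molecules, by 10.8 kcal/mol. The two sides of the step then stand apart by a reaction energy of -9.7 kcal/mol in electronic energy between the separate, relaxed molecules of the two sides at B3LYP/6-31G(d)//B3LYP-D3(BJ)/def2-SVP in the gas phase.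

A second single point, on the basis set just used, brings a barrier of 12.7 kcal/mol in electronic energy above the separated molecules at B3LYP-D3(BJ)/6-31G(d)//B3LYP-D3(BJ)/def2-SVP in the gas phase. Set against the level of the geometry, in electronic energy in the gas phase, the change from B3LYP-D3(BJ)/def2-SVP to B3LYP-D3(BJ)/6-31G(d)//B3LYP-D3(BJ)/def2-SVP moves the barrier, counted from the separated molecules, by 0.4 kcal/mol, which counts as about the same. For the two sides, the calculation has a reaction energy of -20.8 kcal/mol in electronic energy between the separate, relaxed molecules of the two sides at B3LYP-D3(BJ)/6-31G(d)//B3LYP-D3(BJ)/def2-SVP in the gas phase.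

What does another functional on another basis set give? The next level in the series yields a barrier of 15.3 kcal/mol in electronic energy above the separated molecules at PBE0-D3(BJ)/def2-TZVP//B3LYP-D3(BJ)/def2-SVP in the gas phase. For this single point, in electronic energy in the gas phase, the change from B3LYP-D3(BJ)/def2-SVP to PBE0-D3(BJ)/def2-TZVP//B3LYP-D3(BJ)/def2-SVP raises the barrier, counted from the separated molecules, by 2.2 kcal/mol. With it comes a reaction energy of -19.3 kcal/mol in electronic energy between the separate, relaxed molecules of the two sides at PBE0-D3(BJ)/def2-TZVP//B3LYP-D3(BJ)/def2-SVP in the gas phase.

Two levels remain, each with its own functional and basis set. One of them places the saddle point at a barrier of 17.9 kcal/mol in electronic energy above the separated molecules at ωB97M-V/def2-TZVP//B3LYP-D3(BJ)/def2-SVP in the gas phase. Here, in electronic energy in the gas phase, the change from B3LYP-D3(BJ)/def2-SVP to ωB97M-V/def2-TZVP//B3LYP-D3(BJ)/def2-SVP raises the barrier, counted from the separated molecules, by 4.8 kcal/mol. The two sides of the step stand apart by a reaction energy of -15.5 kcal/mol in electronic energy between the separate, relaxed molecules of the two sides at ωB97M-V/def2-TZVP//B3LYP-D3(BJ)/def2-SVP in the gas phase. The remaining level places the saddle point at a barrier of 18.1 kcal/mol in electronic energy above the separated molecules at ωB97X-D/6-311+G(d,p)//B3LYP-D3(BJ)/def2-SVP in the gas phase. In this case, in electronic energy in the gas phase, the change from B3LYP-D3(BJ)/def2-SVP to ωB97X-D/6-311+G(d,p)//B3LYP-D3(BJ)/def2-SVP raises the barrier, counted from the separated molecules, by 5.0 kcal/mol. The series closes with a reaction energy of -16.5 kcal/mol in electronic energy between the separate, relaxed molecules of the two sides at ωB97X-D/6-311+G(d,p)//B3LYP-D3(BJ)/def2-SVP in the gas phase.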